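The bonds at stake can be named from the reaction as drawn, `C[C:7]1=[C:6](C)[C@@H:3](C(F)(F)F)[C:8]1=O>>C[C:7](/[C:6](C)=[CH:3]\C(F)(F)F)=[C:8]=O`. C8-C3 breaks. C8-C7 rises to a double bond, C6-C3 rises to a double bond, and C7-C6 drops to a single bond. The reactant is a four-membered ring with a carbonyl group in it. The carbonyl oxygen stands on C8 and the trifluoromethyl group on C3, while C6 and C7 carry one methyl group each. In the product the ring has given way to an open chain, and both methyl groups remain in place.

The step drawn here, read from left to right, is an electrocyclic ring opening of a cyclobutenone to a vinylketene.

How high is the barrier of this step? What number does it take in each kind of energy, and which way does each new term move it? And what happens to that number when the geometries stay as they are and the level of theory is exchanged?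

Energies are given in electronic energy at ωB97M-V/def2-TZVP//B3LYP-D3(BJ)/def2-SVP in the gas phase, unless something else is named, and a barrier is counted from the reactant at its lowest located minimum. For this saddle point the calculation finds a 30.8 kcal/mol barrier in electronic energy above the reactant at its lowest located minimum at ωB97M-V/def2-TZVP//B3LYP-D3(BJ)/def2-SVP in the gas phase.

That figure is bare electronic energy, the starting point for every other kind. Zero-point energy is the vibrational energy that a molecule retains even at absolute zero. With this term included, the calculation has a 29.2 kcal/mol barrier in electronic energy with zero-point energy above the reactant at its lowest located minimum at ωB97M-V/def2-TZVP//B3LYP-D3(BJ)/def2-SVP in the gas phase. Enthalpy comes next, and the step shows a 29.2 kcal/mol barrier in enthalpy above the reactant at its lowest located minimum at ωB97M-V/def2-TZVP//B3LYP-D3(BJ)/def2-SVP in the gas phase. Passing on to free energy, the calculation arrives at a 29.1 kcal/mol barrier in free energy (harmonic, 1 atm) above the reactant at its lowest located minimum at ωB97M-V/def2-TZVP//B3LYP-D3(BJ)/def2-SVP in the gas phase.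

Two choices remain within free energy: the treatment of the low modes and the standard state. The other treatment of the low modes gives a 29.1 kcal/mol barrier in free energy (low modes after Grimme, 1 atm) above the reactant at its lowest located minimum at ωB97M-V/def2-TZVP//B3LYP-D3(BJ)/def2-SVP in the gas phase. The other standard state gives a 29.1 kcal/mol barrier in free energy (harmonic, 1 M) above the reactant at its lowest located minimum at ωB97M-V/def2-TZVP//B3LYP-D3(BJ)/def2-SVP in the gas phase. With both choices applied at once, the step has a 29.1 kcal/mol barrier in free energy (low modes after Grimme, 1 M) above the reactant at its lowest located minimum at ωB97M-V/def2-TZVP//B3LYP-D3(BJ)/def2-SVP in the gas phase.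

Now the kind of energy stays electronic and the method is exchanged on fixed structures. How does the barrier respond? Keeping the structures of the saddle point and of the minima on both sides as B3LYP-D3(BJ)/def2-SVP gave them, the barrier in electronic energy above the reactant at its lowest located minimum in the gas phase is 28.6 kcal/mol at B3LYP-D3(BJ)/def2-SVP, 26.4 kcal/mol at B3LYP-D3(BJ)/def2-TZVP, 30.3 kcal/mol at M06-2X/6-311+G(d,p), 32.1 kcal/mol at M06-2X/6-31G(d) and 30.8 kcal/mol at ωB97M-V/def2-TZVP. Taking the shifts one at a time, going from B3LYP-D3(BJ)/def2-SVP to B3LYP-D3(BJ)/def2-TZVP//B3LYP-D3(BJ)/def2-SVP, in electronic energy in the gas phase, lowers the barrier, counted from the reactant at its lowest located minimum, by 2.1 kcal/mol. In the next case, going from B3LYP-D3(BJ)/def2-SVP to M06-2X/6-311+G(d,p)//B3LYP-D3(BJ)/def2-SVP, in electronic energy in the gas phase, raises the barrier, counted from the reactant at its lowest located minimum, by 1.7 kcal/mol. In the remaining case, going from B3LYP-D3(BJ)/def2-SVP to M06-2X/6-31G(d)//B3LYP-D3(BJ)/def2-SVP, in electronic energy in the gas phase, raises the barrier, counted from the reactant at its lowest located minimum, by 3.5 kcal/mol.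

Where does the step lead? The step has a reaction energy in electronic energy between the minima at the two ends of the path at B3LYP-D3(BJ)/def2-SVP in the gas phase that comes to 7.7 kcal/mol. It also has a reaction energy in electronic energy between the minima at the two ends of the path at ωB97M-V/def2-TZVP//B3LYP-D3(BJ)/def2-SVP in the gas phase that comes to 9.2 kcal/mol.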